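Notes to self on what "the barrier" means for one saddle point. Start from the drawings. `O=C[c:8]1[cH:7][cH:5]o[cH:1]1` is a furan with a formyl group on C8; C1 and C5 are the two ring carbons next to the ring oxygen, and C7 sits between C5 and C8. `[O:4]=[CH:3]c1cccs1` is a thiophene whose ring carbon next to sulfur carries the aldehyde C3-O4. In the product `O=C[C:8]1=[CH:7][C@@H:5]2O[C@H:1]1[O:4][C@@H:3]2c1cccs1` C5-C3 forms and C1-O4 forms, C7-C8 rises to a double bond, and C3-O4 drops to a single bond. The aldehyde carbon-oxygen unit of the thiophene partner therefore adds across C1 and C5 of the furan, and a bicyclic skeleton with two oxygen bridges results. At the transition state the reacting atoms form a ring of six atoms, and the approach is endo.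

Questions before any value goes down. How high is the climb? Which kind of energy does a quoted value stand for? How does the value move from one kind to the next?

Convention, fixed now: what follows is electronic energy at ωB97M-V/def2-TZVP on geometries from B3LYP-D3(BJ)/def2-SVP in the gas phase wherever nothing else is named, with each barrier counted from the separated molecules.

The bare starting value for this saddle point is a barrier in electronic energy above the separated molecules at ωB97M-V/def2-TZVP//B3LYP-D3(BJ)/def2-SVP in the gas phase that comes to 28.8 kcal/mol. With the vibrational ground level included, the calculation has a barrier in electronic energy with zero-point energy above the separated molecules at ωB97M-V/def2-TZVP//B3LYP-D3(BJ)/def2-SVP in the gas phase that comes to 29.8 kcal/mol.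

Reminder: the enthalpy of activation is the difference in enthalpy between the transition state and the reactants, meaning electronic energy with zero-point and thermal terms added on both sides. For this step, going from electronic energy to enthalpy at B3LYP-D3(BJ)/def2-SVP in the gas phase moves the barrier, counted from the separated molecules, by 0.5 kcal/mol, which counts as about the same.

Next kind along is the one that rate expressions use, and here I get a barrier in free energy (harmonic, 1 atm) above the separated molecules at ωB97M-V/def2-TZVP//B3LYP-D3(BJ)/def2-SVP in the gas phase that comes to 42.7 kcal/mol. As a shift, going from electronic energy to free energy (harmonic, 1 atm) at B3LYP-D3(BJ)/def2-SVP in the gas phase raises the barrier, counted from the separated molecules, by 13.9 kcal/mol.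

What does the handling of the low modes do? The alternative treatment yields a barrier in free energy (low modes after Grimme, 1 atm) above the separated molecules at ωB97M-V/def2-TZVP//B3LYP-D3(BJ)/def2-SVP in the gas phase that comes to 43.7 kcal/mol.

What does the standard state do? With harmonic modes kept, the other standard state leaves a barrier in free energy (harmonic, 1 M) above the separated molecules at ωB97M-V/def2-TZVP//B3LYP-D3(BJ)/def2-SVP in the gas phase that comes to 40.8 kcal/mol. With both changes made, the same saddle point is quoted with a barrier in free energy (low modes after Grimme, 1 M) above the separated molecules at ωB97M-V/def2-TZVP//B3LYP-D3(BJ)/def2-SVP in the gas phase that comes to 41.8 kcal/mol.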